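The forecaster could see two drawn molecules, the drawn product, the bonds that change and the kind of number wanted. It could see no energy, no length and no bond order.

What do the drawings show? Partner A is `CC(=O)[CH:8]=[N+:5]=[N-:4]`, which bears N4, N5 and C8, and partner B is `[CH2:9]=[C:2](C)S(C)(=O)=O`, which bears C2 and C9. In partner A an acetyl group stands on C8, and C8 is joined to N5, which is joined to the terminal N4. In partner B the atom C2 bears a methyl group and a methylsulfonyl group, and C9 is an unsubstituted methylene end. In the product, `CC(=O)[C@H:8]1[CH2:9][C@:2](C)(S(C)(=O)=O)[N:4]=[N:5]1`, these five labelled atoms make up one ring. C8-C9 forms and N4-C2 forms. C9-C2 drops to a single bond, and so does C8-N5.

How high did the climb look from the drawings alone? The forecaster reasoned that the acetyl group would take electron density from C8 and leave that carbon less nucleophilic. It thought that the methylsulfonyl group would polarise the alkene and make C9 its electrophilic end. The forecaster judged both partners to be deactivated for each other, so it expected a barrier somewhat above that of a plain diazoalkane with an acrylate.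

What of the two new bonds? The forecaster pictured C8-C9 as the link between the nucleophilic carbon and the exposed methylene, and it expected this distance to be the shorter one at the saddle point. The bond from N4 to C2 should stay long, the forecaster argued, because N4 would be the less nucleophilic end and C2 carries two groups.

Where on the path should the saddle point lie? The forecaster reasoned that one long bond and two partners only slightly bent toward the ring should mean an early transition state.

Now to the calculation, geometry before energy. The path runs in one stage, and at its saddle point the reacting atoms form a ring of five atoms, with a single imaginary frequency of 450i cm-1.

One forming bond joins the two carbon ends. The optimised saddle point has C8-C9 at 2.12 Å at the transition state. The forecast of 2.20 Å for C8-C9 was 0.08 Å too long, which counts as a hit.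

The other forming bond ends at the carbon that bears the methylsulfonyl group. There the same structure shows N4-C2 at 2.28 Å. On this distance, the forecast of 2.75 Å for N4-C2 was 0.47 Å too long.

How much of each bond exists at that point? A convention is needed here: by bond order is meant the Wiberg bond order in the IAO basis, by charge the IAO charge, at B3LYP-D3(BJ)/def2-SVP. In these terms C8-C9 has made 43% of its change in bond order at the transition state, and N4-C2 has made 31% of its change in bond order. On average the two forming bonds stand at 37% of their change in bond order. As for the place of the saddle point on the path, the blind forecast that the transition state would be early holds: the transition state is early.

What does it cost to bring the partners into this shape? For all energies, barriers are counted from the separated molecules; unless something else is named they are given in electronic energy, in the gas phase, at ωB97M-V/def2-TZVP//B3LYP-D3(BJ)/def2-SVP. The split of the climb into its parts is this: the 22.5 kcal/mol of electronic energy to distort partner A, the 10.6 kcal/mol of electronic energy to distort partner B and the electronic interaction energy of -23.0 kcal/mol between them add up to the barrier of 10.1 kcal/mol in electronic energy above the separated molecules at B3LYP-D3(BJ)/def2-SVP in the gas phase.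

What does the ring closure give back? Between the two sides the calculation finds a reaction energy of -35.7 kcal/mol in electronic energy between the separate, relaxed molecules of the two sides at ωB97M-V/def2-TZVP//B3LYP-D3(BJ)/def2-SVP in the gas phase.

That leaves the height of the climb itself. Single-point energies on the same geometry yield a barrier of 14.4 kcal/mol in electronic energy above the separated molecules at ωB97M-V/def2-TZVP//B3LYP-D3(BJ)/def2-SVP in the gas phase. The blind forecast of 15.5 kcal/mol for the barrier in electronic energy above the separated molecules at ωB97M-V/def2-TZVP//B3LYP-D3(BJ)/def2-SVP in the gas phase was 1.1 kcal/mol too high, which counts as a hit.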